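On both sides of this step the same atoms hold the same bonds, and one drawing serves for start and end: `c1[c:1]([F:7])[c:9]([cH:5]c2c1cnc(c2)Nc1nn2CC(N(C(C)C)CCc2c1)=O)-[c:10]1[cH:6]ncc(N)[c:2]1[CH3:4]`. No bond forms or breaks: this is a turn around the bond that joins two aromatic rings, through the flat form. The axis C10-C9 joins two aromatic units. On the C10 side lies a pyridine ring with an amino group; on the C9 side lies the benzene ring of an isoquinoline, whose pyridine ring holds an amine nitrogen leading to a pyrazole fused to a lactam ring, and the lactam nitrogen bears an isopropyl group. That whole far portion stays attached as it was and rides along with the C9 ring. Behind geometries and energies stands the neural network potential OrbMol v2. Next to the axis, C6 bears a hydrogen, C2 bears a methyl group, C5 bears a hydrogen and C1 bears a fluorine. The labels name the atoms on these neighbours: H4 belongs to the methyl group, H5 to C5, H6 to C6 and F7 to C1. The drawing leaves the shape about the axis open. Which atoms meet as one ring goes through the plane of the other? How far does the twist run at each of the three points? How tight do the contacts on the two edges become, and do the angle at C9 and the axis itself give way? What does the passage cost in energy, and which side ends below the other? In the flat form C2 lines up with C5, and C6 with C1. A second flat form, C2 beside C1, was left out. At the saddle point the twist of one ring against the other comes to 5°; it is about 65° at the start and about 75° at the end. The torsion angle C2-C10-C9-C1 measures -173° at the saddle. Where C2 passes C5, H4···H5 closes to 1.85 Å at the transition state. On the edge where C6 faces C1, the closest contact at the saddle point is H6···F7 at 1.94 Å. At the transition state the angle C10-C9-C5 comes to 123°; it is 121° at the start and 122° at the end. C10-C9 passes from 1.49 Å at the start to 1.51 Å in the transition state and to 1.49 Å at the end. Gas-phase electronic energy is meant, counted from the starting minimum, unless noted. The turn passes over a saddle point 13.9 kcal/mol above the start in electronic energy and carries a barrier of 15.8 kcal/mol in free energy at 298 K, Grimme's treatment of low modes. A single initial conformer lies behind the barrier. The end minus the start is 0.1 kcal/mol in electronic energy, too little to call one the lower. In free energy at 298 K the end lies at -0.4 kcal/mol against the start. The potential approximates ωB97M-V/def2-TZVPD.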